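Student: What has to change between this carboxylate and the bromoethane, and what does it cost?

Tutor: Let us read the drawing together: `C[C@H](N(Cc1ccc([N+](=O)[O-])cc1)C(=O)Nc1ccc(F)cc1)[C:4](=O)[O-:2].C[CH2:6][Br:8]>>C[C@H](N(Cc1ccc([N+](=O)[O-])cc1)C(=O)Nc1ccc(F)cc1)[C:4](=O)[O:2][CH2:6]C.[Br-:8]`. O2 carries the negative charge and sits on C4, which also bears a doubly bonded oxygen. Next to C4 stands a carbon with a methyl group, a hydrogen and a nitrogen. That nitrogen holds a nitrobenzyl group and a carbonyl group, and the carbonyl group carries an amino group with a fluorophenyl ring. No bond to that carbon changes as drawn. On the other partner, C6 carries a methyl group, two hydrogens and Br8.

The step is a halide displacement at carbon by a carboxylate.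

Compare the two sides: O2-C6 forms and C6-Br8 breaks. In the product, O2 is bonded to both C4 and C6, and the bromine stands alone as bromide.

That leaves several open questions. How long are these two bonds at the transition state? How close to a straight line do O2, C6 and Br8 stand? How far has each bond changed there? Which partner gives up electrons? And how large is the barrier?

Take the lengths. The computation gives C6-Br8 of length 1.97 Å at the reactant end of the path, next to lengths of 2.03 Å for O2-C6 and 2.48 Å for C6-Br8 at the saddle point. Beside these stands O2-C6 measuring 1.45 Å at the path's end. The geometry around C6 has an angle O2-C6-Br8 of 165° at the saddle.

Now the extent of change, and for that question, GFN2-xTB gave both the charges and the Wiberg bond orders. The computation finds an O2-C6 bond order of 0.30 at the saddle, a C6-Br8 bond order of 0.53 and a C4-O2 bond order of 1.44.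

As for the electrons, the substrate has given up charge at the transition state, and the bromoethane has taken up charge at the saddle point.

Both geometries and energies are those of a neural network potential, OrbMol v2.

Now for the energies: barriers count from the separated molecules, as gas-phase free energy (298 K, 1 atm, Grimme's treatment of low modes), where nothing else is named. The substrate and the bromoethane face a 22.1 kcal/mol barrier. The step closes with a reaction energy of 19.6 kcal/mol between the separate, relaxed molecules of both sides. The path started from one initial conformer. The potential aims to copy ωB97M-V in def2-TZVPD. The uphill reaction energy belongs to the gas phase, where nothing solvates the small halide ion; in a polar solvent such an alkylation as a rule runs downhill.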